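`Br[C:1]#[N+:8][O-:4].C[C:2](C)=[N:5]C(F)(F)F`

On one side of the reaction a bromine atom sits directly on the carbon C1 of a nitrile oxide; on the other, two methyl groups sit on the imine carbon C2 and a trifluoromethyl group sits on the imine nitrogen N5: `Br[C:1]#[N+:8][O-:4].C[C:2](C)=[N:5]C(F)(F)F>>C[C:2]1(C)[O:4][N:8]=[C:1](Br)[N:5]1C(F)(F)F`. As drawn, from left to right, this step is a 1,3-dipolar cycloaddition of a nitrile oxide to an imine.

The nitrile oxide `[O-:4][N+:8]#[C:1]Br` is a chain of three atoms, C1, N8 and O4, with a triple bond from C1 to N8 and a single bond from N8 to O4. N8 carries a formal positive charge and O4 a formal negative charge. Bromine is the one substituent on this chain, and N8 bears none. The imine `C[C:2](C)=[N:5]C(F)(F)F` has one double bond, N5-C2, and no formal charges. C2 bears no hydrogen, and neither does N5.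

Each end of the chain meets one end of that double bond: C1 meets N5, and O4 meets C2. Two bonds form, C1-N5 and O4-C2. C1-N8 drops to a double bond, and N5-C2 drops to a single bond. At the saddle point C1, N8, O4, C2 and N5 form a ring of five atoms.

The product `C[C:2]1(C)[O:4][N:8]=[C:1](Br)[N:5]1C(F)(F)F` is a neutral ring of five atoms, closed by the new bonds C1-N5 and O4-C2. In it C1 keeps its bromine, C2 keeps both methyl groups, and N5, now bonded to both carbons of the ring, keeps the trifluoromethyl group.

B3LYP-D3(BJ)/def2-SVP, gas phase, for energies, geometries and harmonic frequencies alike; in this class two molecules meet at the saddle point, and both barriers count from the separated molecules. Zero-point energy is what a molecule's vibrations keep at absolute zero; a barrier takes in its change from starting point to saddle point. The barrier goes from 5.0 kcal/mol in electronic energy to 5.7 kcal/mol with zero-point energy: by +0.7 kcal/mol. Over 57 counted reactions of the class: a median of +0.8 kcal/mol, +0.5 kcal/mol to +1.4 kcal/mol for four in five. What to try on a further reaction of the class: add 0.8 kcal/mol, allow a margin of 0.6 kcal/mol; at least four cases in five stayed inside that. Here: 5.8 kcal/mol by the sum, 5.7 kcal/mol by the calculation: 0.1 kcal/mol apart, inside the margin.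

How often such an estimate holds was counted on some computed cases of the class; for further cases it may hold less often.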